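In `CC(=O)N(C)[C@@H:2](C)[C:3](=O)[N:9]=[N+:6]=[N-:5]>>CC(=O)N(C)[C@@H:2](C)[N:9]=[C:3]=O.[N:6]#[N:5]`, C2 carries a hydrogen, a methyl group, C3 and an amide nitrogen that also bears a methyl group and an acetyl group. C3 is a carbonyl carbon, and its other single bond runs to N9, the inner atom of the azide chain N9, N6, N5, drawn with a positive charge on N6 and a negative charge on N5. The step drawn here, read from left to right, is a Curtius rearrangement.

What stands on each side? The left side holds one molecule, the acyl azide `CC(=O)N(C)[C@@H](C)C(=O)N=[N+]=[N-]`. The right side holds two, the isocyanate `CC(=O)N(C)[C@@H](C)N=C=O` and dinitrogen `N#N`.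

Which bonds are new, and which are gone? C2-N9 forms, joining the carbon next to the carbonyl group to the inner nitrogen of the azide chain. C2-C3 breaks, and N9-N6 breaks.

Which bonds gain in order as drawn? C3-N9 rises to a double bond, and C3 now stands between N9 and its oxygen. N6-N5 rises to a triple bond, and the formal charges of the azide chain are gone.

What sits at C2 on the product side? C2 is a stereocentre, and the drawing gives N9 the place that C3 held. C2 now carries two nitrogens, the amide nitrogen and N9.

One set of geometries, optimised at B3LYP-D3(BJ)/def2-SVP, serves both levels; by reaction energy is meant the difference between the separate, relaxed molecules of the two sides; the energies are electronic, in the gas phase. This step's reaction energy reads -45.4 kcal/mol at B3LYP-D3(BJ)/def2-SVP and -55.2 kcal/mol at ωB97M-V/def2-TZVP, a shift of -9.8 kcal/mol. In this class, with 224 steps counted, the shift has a median of -9.1 kcal/mol, eight of ten from -9.6 kcal/mol to -8.6 kcal/mol; among those counted, this step lies under that span. With a further step of this class in hand, the reaction energy at ωB97M-V/def2-TZVP is estimated as the one at B3LYP-D3(BJ)/def2-SVP less 9.1 kcal/mol; the margin is 0.5 kcal/mol (how far the span above reaches from its median); it is the shift's spread that the margin measures: how near either level comes to the true value is another matter. Worked on this step, -45.4 kcal/mol less 9.1 kcal/mol makes -54.5 kcal/mol; the value computed at ωB97M-V/def2-TZVP is -55.2 kcal/mol, a gap of 0.7 kcal/mol, outside the margin.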